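`COC(=O)[C:2]1=[C:10](C(F)(F)F)[N:9](C)[C:3](=[O:8])[C:1]1=O>>COC(=O)[C:2](/[C:10](C(F)(F)F)=[N:9]/C)=[C:1]=O.[C-:3]#[O+:8]`

`COC(=O)[C:2]1=[C:10](C2CCC2)[N:9](C)[C:3](=[O:8])[C:1]1=[O:4]>>COC(=O)[C:2](/[C:10](C1CCC1)=[N:9]/C)=[C:1]=[O:4].[C-:3]#[O+:8]`

The two reactions shown share their class: either one, taken from left to right as drawn, is a loss of carbon monoxide from a pyrrole-2,3-dione to an imidoylketene.

The two members differ at a single place: C10 carries a trifluoromethyl group in the trifluoromethyl member and a cyclobutyl group in the cyclobutyl member. On the left-hand side of each reaction stands one molecule with a five-membered ring. That ring runs through C1, C2, C10, N9 and C3, with carbonyl groups on C1 and C3 and a double bond between C2 and C10. On the right-hand side stand two molecules: the open-chain imidoylketene and carbon monoxide, the latter made up of C3 and O8. The bond changes are the same in both members. Two bonds of the ring are gone, N9-C3 and C3-C1, and C3 leaves the ring with O8 still attached. In the imidoylketene, N9-C10 rises to a double bond and C1-C2 rises to a double bond, while C2-C10 drops to a single bond. In carbon monoxide, C3-O8 rises to a triple bond. The changed group stands on C10 on both sides of each reaction, so it sits on an atom whose bonds change. On the left, C10 is a ring atom; on the right, it is a chain atom between N9 and C2. C10 belongs to neither broken bond, and it is next to N9, one end of N9-C3.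

What is compared throughout is the electronic reaction energy in the gas phase; for both members the reaction energy is taken between the separate, relaxed molecules of the two sides, right-hand side less left-hand side; the same structures, those optimised at B3LYP-D3(BJ)/def2-SVP, are used at both levels; lower means more negative or less positive, and a lower member is named only where the two differ by more than 1.0 kcal/mol.

At B3LYP/def2-SVP, 31.2 kcal/mol is computed as the reaction energy of the trifluoromethyl member, 37.9 kcal/mol as that of the cyclobutyl member: a difference of 6.7 kcal/mol, and the trifluoromethyl member lies lower.

The reaction energies at B3LYP-D3(BJ)/def2-SVP are 35.2 kcal/mol (the trifluoromethyl member) and 41.6 kcal/mol (the cyclobutyl member); the two differ by 6.4 kcal/mol, with the trifluoromethyl member the lower.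

Run the cyclobutyl member's reaction forwards and the trifluoromethyl member's backwards, on paper: the energy of that exchange is the cyclobutyl member's reaction energy less the trifluoromethyl member's.

On going from B3LYP/def2-SVP to B3LYP-D3(BJ)/def2-SVP the reaction energy of the trifluoromethyl member shifts by +4.0 kcal/mol, the one of the cyclobutyl member by +3.7 kcal/mol; with its sign, the difference is +6.7 kcal/mol before and +6.4 kcal/mol after the change, 0.3 kcal/mol apart.

For 202 pairs from 139 reactions of the class, the median shift of a reaction energy is 3.9 kcal/mol in size, the median change of a difference 0.1 kcal/mol; eight in ten differences change by 0.3 kcal/mol or less; a lower member is named at B3LYP/def2-SVP in 155 pairs; at B3LYP-D3(BJ)/def2-SVP that member stays lower in 148, gives way in none, and the call is too close in 7; this pair was itself counted.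

In the case of one more pair from this class, the difference at B3LYP/def2-SVP is kept as the estimate at B3LYP-D3(BJ)/def2-SVP, with 0.3 kcal/mol either way covering eight cases out of ten; the ranking is kept in 148 of 155 ranked pairs; the 0.1 kcal/mol of a difference compares with 3.9 kcal/mol for a reaction energy on its own: at least double; the accuracy of either level is not what these counts test.

Carried over unchanged, this pair's difference would be off by 0.3 kcal/mol, within the 0.3 kcal/mol allowed; at B3LYP/def2-SVP as at B3LYP-D3(BJ)/def2-SVP, the lower reaction energy belongs to the trifluoromethyl member.

How often such an estimate holds was counted on some computed cases of the class; for further cases it may hold less often.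

The reaction energies are better taken from ωB97M-V/def2-TZVP, which on the same geometries gives +24.4 kcal/mol for the trifluoromethyl member and +29.5 kcal/mol for the cyclobutyl member.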